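Which bonds are new on the product side of this step, which are gone, and what sits at the atoms that react? In `[CH2:3]=[O+:1][O-:4].FC(F)(F)C(F)(F)[CH:8]=[CH2:5]>>FC(F)(F)C(F)(F)[C@@H:8]1[O:4][O:1][CH2:3][CH2:5]1`, the pentafluoroethyl group stands on C8, one end of the alkene double bond, and that group holds five fluorines on its two carbons. C8 also carries one hydrogen, while C5, the other alkene end, is a methylene carbon, and so is C3 of the carbonyl oxide. As drawn, from left to right, this step is a 1,3-dipolar cycloaddition of a carbonyl oxide to an alkene.

The left side has two molecules. The carbonyl oxide `[CH2:3]=[O+:1][O-:4]` has C3 double-bonded to O1, which bears the formal positive charge, and O4 at its far end bears the formal negative charge. The alkene `[CH2:5]=[CH:8]C(F)(F)C(F)(F)F` has its double bond between C5 and C8. The right side has one molecule, `FC(F)(F)C(F)(F)[C@H:8]1[CH2:5][CH2:3][O:1][O:4]1`, with a saturated ring of five atoms: three carbons and two adjacent oxygens. Two bonds form. C3-C5 forms between the two methylene ends, and O4-C8 forms between the terminal oxygen and the substituted alkene carbon. No drawn link between atoms is lost outright: C3-O1 drops to a single bond, and C5-C8 drops to a single bond. The formal charges on O1 and O4 are absent from the product, which is drawn neutral. C8 is a stereocentre there, drawn with one configuration.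

A reaction energy here is the product side's energy less the reactant side's, taken between the separate, relaxed molecules of the two sides; the geometries, the harmonic frequencies and the energies all come from one level, B3LYP-D3(BJ)/def2-SVP in the gas phase; in this class two molecules become one. For this step the calculation gives a reaction energy of -68.6 kcal/mol in electronic energy and of -63.3 kcal/mol with zero-point energy: its correction is +5.3 kcal/mol. Joining two molecules into one turns part of their free motion into vibrations; each vibration holds zero-point energy even at absolute zero, and the product side carries more of that energy. Taking every class together, over 22,029 computed steps in which two molecules become one, none larger than 28 non-hydrogen atoms, the correction has a median of +4.5 kcal/mol, and four in five lie between +3.4 kcal/mol and +5.6 kcal/mol; without a class to go by, the estimate is the electronic reaction energy plus 4.5 kcal/mol, give or take 1.1 kcal/mol. That margin comes from the classes counted, most of them cycloadditions, and holds less often outside them. In this class by itself 241 steps are counted: a median correction of +5.1 kcal/mol, with four in five from +4.5 kcal/mol to +5.5 kcal/mol; this step lies inside that range. On a further step of the class the estimate of the reaction energy with zero-point energy is its electronic reaction energy plus 5.1 kcal/mol, give or take 0.6 kcal/mol, as far as that range reaches from the median; the margins told here describe the correction's spread, not the reaction energy's accuracy. Worked on this step, the rule by the count of molecules gives -64.1 kcal/mol; computed: -63.3 kcal/mol; 0.8 kcal/mol apart, inside the count's margin of 1.1 kcal/mol. The class's rule yields -68.6 kcal/mol plus 5.1 kcal/mol, that is -63.5 kcal/mol, and leaves 0.2 kcal/mol to the computed -63.3 kcal/mol: inside the class's margin of 0.6 kcal/mol; of the two the class's rule lands nearer.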